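`c1c(C(NCC2CCCCC2)=O)c(N(C[CH:7]=[CH2:1])C(c2cccc3c2cccc3)=O)[c:3]cn1`

Take C7-C3 and C1-C7 in this reaction as drawn: `c1c(C(NCC2CCCCC2)=O)c(N(C[CH:7]=[CH2:1])C(c2cccc3c2cccc3)=O)[c:3]cn1>>C1CCCCC1CNC(=O)c1cnc[c:3]2c1N(C(c1c3c(cccc3)ccc1)=O)C[C@H:7]2[CH2:1]`. C7-C3 forms. C1-C7 turns into a single bond. No bond is drawn as breaking.

What sits on these atoms? C3 is a carbon of the pyridine ring, and in the reactant it carries the unpaired electron. Its ring neighbour bears the amide nitrogen, and that nitrogen holds the naphthoyl group and the allyl group. The carbon beyond that neighbour holds the second amide group, with its cyclohexylmethyl chain. In the allyl group, C7 is joined to the methylene on nitrogen, and C1 is the terminal carbon. In the product, C7 belongs to the new ring, while C1 stands outside it and carries the unpaired electron.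

As drawn, the step is a closure of a five-membered ring by an aryl radical at an allyl group.

Three questions are open. How far apart are C7 and C3 at the saddle point? What has become of C1-C7 there? And how high is the barrier?

Begin with the alkene: the calculation gives C1-C7 at 1.33 Å at the reactant end of the path and C1-C7 measuring 1.35 Å at the saddle. For the new bond, the optimised structure of the transition state shows C7-C3 of length 2.30 Å at the saddle point. Now look at the closed ring, where you find a C7-C3 length of 1.52 Å at the product end of the path and C1-C7 measuring 1.48 Å in the path's last minimum.

On to the energies: numbers mean gas-phase electronic energy, measured from the reactant-side minimum. Behind energies and geometries stands OrbMol v2, which is a neural network potential. How high is the climb? This ring closure has a barrier of 1.5 kcal/mol. And where does the step finish? It comes out at a reaction energy of -34.7 kcal/mol from the first minimum to the last. The path was traced from a single starting conformer. The potential approximates ωB97M-V in def2-TZVPD.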